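`C/[N:1]=[C:5](\c1cccc(Cl)c1)[N:6]=[N+:9]=[N-:3]`

In the open-chain reactant, N1 carries a methyl group and is double-bonded to C5. C5 bears a chlorophenyl ring and is joined to N6, which starts the azide chain N6, N9, N3. The chain carries a formal positive charge on N9 and a formal negative charge on N3. The step as drawn is `C/[N:1]=[C:5](\c1cccc(Cl)c1)[N:6]=[N+:9]=[N-:3]>>C[n:1]1[c:5](-c2cccc(Cl)c2)[n:6][n:9][n:3]1`. As drawn, from left to right, this step is an azide-tetrazole ring closure. The terminal nitrogen N3 and the methyl-bearing nitrogen N1 are the atoms that become bonded, and N1-N3 is the one new bond. The drawn product holds a five-membered ring of one carbon and four nitrogens. The methyl group stays on N1 and the chlorophenyl ring stays on C5.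

The forecaster reasoned that geometry would be the main source of the barrier. It reasoned that N3 would have to swing toward N1 and that the azide would have to bend from its linear shape at N9. The forecaster expected this bending and the alignment of the N1 lone pair to cost energy. It expected the aryl group on C5 to offer little stabilization specific to the transition state. The forecaster thought the chloro substituent would be a spectator. The forecaster reasoned that the step would trade a weak azide pi bond for a new nitrogen-nitrogen sigma bond and a stabilized ring. It expected a clear release of energy but not an enormous one because the azide itself should be fairly stable.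

What follows is electronic energy at ωB97M-V/def2-TZVP on geometries from B3LYP-D3(BJ)/def2-SVP in the gas phase wherever nothing else is named, with each barrier counted from the reactant at its lowest located minimum. The ring closure has to pass a 13.8 kcal/mol barrier in electronic energy above the reactant at its lowest located minimum at ωB97M-V/def2-TZVP//B3LYP-D3(BJ)/def2-SVP in the gas phase. Concerning the barrier, the blind forecast of 22.0 kcal/mol for the barrier in electronic energy above the reactant at its lowest located minimum at ωB97M-V/def2-TZVP//B3LYP-D3(BJ)/def2-SVP in the gas phase came out 8.2 kcal/mol too high.

The same structures can be taken to other levels. With the saddle point and the minima on both sides kept as optimised at B3LYP-D3(BJ)/def2-SVP, the barrier in electronic energy above the reactant at its lowest located minimum in the gas phase comes to 13.1 kcal/mol at B3LYP-D3(BJ)/def2-SVP, 12.2 kcal/mol at B3LYP/6-31G(d), 15.6 kcal/mol at M06-2X/6-311+G(d,p), 13.6 kcal/mol at PBE0-D3(BJ)/def2-SVP and 13.8 kcal/mol at ωB97M-V/def2-TZVP. Taken singly, in electronic energy in the gas phase, the change from B3LYP-D3(BJ)/def2-SVP to M06-2X/6-311+G(d,p)//B3LYP-D3(BJ)/def2-SVP raises the barrier, counted from the reactant at its lowest located minimum, by 2.5 kcal/mol. Of the remaining two, in electronic energy in the gas phase, the change from B3LYP-D3(BJ)/def2-SVP to PBE0-D3(BJ)/def2-SVP//B3LYP-D3(BJ)/def2-SVP moves the barrier, counted from the reactant at its lowest located minimum, by 0.5 kcal/mol, which counts as about the same, and in electronic energy in the gas phase, the change from B3LYP-D3(BJ)/def2-SVP to B3LYP/6-31G(d)//B3LYP-D3(BJ)/def2-SVP moves the barrier, counted from the reactant at its lowest located minimum, by 0.9 kcal/mol, which counts as about the same.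

The solvent shifts come last. Going from the gas phase to a conductor-like polarizable continuum model of acetonitrile at B3LYP-D3(BJ)/def2-SVP, in electronic energy, moves the barrier, counted from the reactant at its lowest located minimum, by 0.5 kcal/mol, which counts as about the same, while going from the gas phase to the SMD (solvation model based on density) continuum model of acetonitrile at B3LYP-D3(BJ)/def2-SVP, in electronic energy, lowers the barrier, counted from the reactant at its lowest located minimum, by 1.2 kcal/mol. In the same way, going from the gas phase to a conductor-like polarizable continuum model of toluene at B3LYP-D3(BJ)/def2-SVP, in electronic energy, moves the barrier, counted from the reactant at its lowest located minimum, by 0.3 kcal/mol, which counts as about the same, while going from the gas phase to the SMD (solvation model based on density) continuum model of toluene at B3LYP-D3(BJ)/def2-SVP, in electronic energy, moves the barrier, counted from the reactant at its lowest located minimum, by 0.9 kcal/mol, which counts as about the same.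

The step ends on a reaction energy of -23.3 kcal/mol in electronic energy between the minima at the two ends of the path at ωB97M-V/def2-TZVP//B3LYP-D3(BJ)/def2-SVP in the gas phase. The same two minima carry a reaction energy of -18.0 kcal/mol in electronic energy between the minima at the two ends of the path at B3LYP-D3(BJ)/def2-SVP in the gas phase. The two molecules come to a reaction energy of -23.3 kcal/mol in electronic energy between the separate, relaxed molecules of the two sides at ωB97M-V/def2-TZVP//B3LYP-D3(BJ)/def2-SVP in the gas phase. The blind forecast of -12.0 kcal/mol for the reaction energy in electronic energy between the separate, relaxed molecules of the two sides at ωB97M-V/def2-TZVP//B3LYP-D3(BJ)/def2-SVP in the gas phase came out 11.3 kcal/mol too high.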